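What sits on the atoms that react? The drawing answers that: `CCOC(=O)/[C:6](=[CH:5]/[CH-:2][N+]#[C:1]C)[CH3:4]>>CCOC(=O)[C:6](/[CH:5]=[CH:2]\N=[CH:1]\C)=[CH2:4]`. C4 is a methyl carbon on C6, and C6 also carries the ester group. C5 and C2 each bear one hydrogen and link C6 to the nitrogen. C1 is the nitrile carbon, bonded to that nitrogen and bearing a methyl group of its own. The formal charges stand on the nitrogen, positive, and on C2, negative.

The step drawn here, read from left to right, is a [1,6] shift of hydrogen from a methyl group, cis to the dipole on the far carbon of the vinyl group, to the nitrile carbon of a C-vinyl nitrile ylide, giving a 2-azatriene.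

H4 has to travel from C4 to C1: the H4-C4 bond breaks and the H4-C1 bond forms. In the drawn product, C4-C6 rises to a double bond, C5-C2 rises to a double bond, C6-C5 drops to a single bond, and the triple bond between C1 and the nitrogen drops to a double bond.

The saddle point and the minima on both sides were optimised at B3LYP-D3(BJ)/def2-SVP, and every other level here is a single point on those geometries. Two things are open. How high is the barrier at the geometry's own level? And how far does that number differ once the dispersion term is left out, or another basis set or functional is used?

The setting, unless another is named: electronic energy, B3LYP-D3(BJ)/def2-SVP, the gas phase, with a barrier measured from the minimum at the reactant end of the path. The calculation gives a barrier that comes to 11.9 kcal/mol above the minimum at the reactant end of the path, in electronic energy at B3LYP-D3(BJ)/def2-SVP in the gas phase. What lies beyond the saddle point? The whole step carries a -12.9 kcal/mol reaction energy between the minima at the two ends of the path, in electronic energy at B3LYP-D3(BJ)/def2-SVP in the gas phase.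

What has to be known next is the share of the dispersion term. With that term left out, the calculation arrives at a barrier that comes to 13.1 kcal/mol above the minimum at the reactant end of the path, in electronic energy at B3LYP/def2-SVP//B3LYP-D3(BJ)/def2-SVP in the gas phase. The step then carries a -12.4 kcal/mol reaction energy between the minima at the two ends of the path, in electronic energy at B3LYP/def2-SVP//B3LYP-D3(BJ)/def2-SVP in the gas phase. At B3LYP-D3(BJ)/def2-SVP, in electronic energy, the D3(BJ) dispersion term lowers the barrier, counted from the minimum at the reactant end of the path, by 1.2 kcal/mol.

How far does the number differ with another basis set? With the dispersion term kept, a first alternative brings a barrier that comes to 11.9 kcal/mol above the minimum at the reactant end of the path, in electronic energy at B3LYP-D3(BJ)/6-31G(d)//B3LYP-D3(BJ)/def2-SVP in the gas phase. Beside it stands a -14.8 kcal/mol reaction energy between the minima at the two ends of the path, in electronic energy at B3LYP-D3(BJ)/6-31G(d)//B3LYP-D3(BJ)/def2-SVP in the gas phase. From B3LYP-D3(BJ)/def2-SVP to B3LYP-D3(BJ)/6-31G(d)//B3LYP-D3(BJ)/def2-SVP the barrier, counted from the minimum at the reactant end of the path, moves by 0.0 kcal/mol: the two values count as about the same; both barriers are in electronic energy in the gas phase.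

A second alternative brings a barrier that comes to 12.6 kcal/mol above the minimum at the reactant end of the path, in electronic energy at B3LYP-D3(BJ)/def2-TZVP//B3LYP-D3(BJ)/def2-SVP in the gas phase. Beside it stands a -14.9 kcal/mol reaction energy between the minima at the two ends of the path, in electronic energy at B3LYP-D3(BJ)/def2-TZVP//B3LYP-D3(BJ)/def2-SVP in the gas phase. From B3LYP-D3(BJ)/def2-SVP to B3LYP-D3(BJ)/def2-TZVP//B3LYP-D3(BJ)/def2-SVP the barrier, counted from the minimum at the reactant end of the path, moves by 0.7 kcal/mol: the two values count as about the same; both barriers are in electronic energy in the gas phase.

What does a second functional give? Its first single point yields a barrier that comes to 13.5 kcal/mol above the minimum at the reactant end of the path, in electronic energy at M06-2X/6-31G(d)//B3LYP-D3(BJ)/def2-SVP in the gas phase. The step there carries a -17.5 kcal/mol reaction energy between the minima at the two ends of the path, in electronic energy at M06-2X/6-31G(d)//B3LYP-D3(BJ)/def2-SVP in the gas phase. From B3LYP-D3(BJ)/def2-SVP to M06-2X/6-31G(d)//B3LYP-D3(BJ)/def2-SVP the barrier, counted from the minimum at the reactant end of the path, rises by 1.6 kcal/mol; both barriers are in electronic energy in the gas phase.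

Its second single point yields a barrier that comes to 14.4 kcal/mol above the minimum at the reactant end of the path, in electronic energy at M06-2X/def2-TZVP//B3LYP-D3(BJ)/def2-SVP in the gas phase. The step there carries a -17.7 kcal/mol reaction energy between the minima at the two ends of the path, in electronic energy at M06-2X/def2-TZVP//B3LYP-D3(BJ)/def2-SVP in the gas phase. From B3LYP-D3(BJ)/def2-SVP to M06-2X/def2-TZVP//B3LYP-D3(BJ)/def2-SVP the barrier, counted from the minimum at the reactant end of the path, rises by 2.5 kcal/mol; both barriers are in electronic energy in the gas phase.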